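The bonds to make and break come straight off the drawing `CCC[C:4]#[N+:9][CH-:6][C:1](C)=[CH2:3]>>CCC[C:4]1=[N:9][CH:6]=[C:1](C)[CH2:3]1`: C4-C3 forms, and no bond breaks. The step drawn here, read from left to right, is a 1,5-electrocyclisation of a C-vinyl nitrile ylide. The reactant `[CH2:3]=[C:1](C)[CH-:6][N+:9]#[C:4]CCC` is an open chain, neutral overall, with a formal positive charge on N9 and a formal negative charge on C6. In this chain C4-N9 is drawn as a triple bond, and C1-C3 is drawn as a double bond that ends in a methylene group at C3. C4 carries the propyl chain, and C1 carries a methyl group. The product `CCC[C:4]1=[N:9][CH:6]=[C:1](C)[CH2:3]1` is a five-membered ring of four carbons and one nitrogen, C4, N9, C6, C1 and C3, and it bears no formal charges. C4-C3 is the new bond that closes this ring, tying the propyl-bearing carbon to the methylene carbon. C4-N9 is a double bond on the product side. C1-C3 drops to a single bond. C6-C1 rises to a double bond. In this class one molecule becomes another; a reaction energy here is the product side's energy less the reactant side's, taken between the reactant and the product, each at its lowest located minimum; the geometries, the harmonic frequencies and the energies all come from one level, B3LYP-D3(BJ)/def2-SVP in the gas phase. This step's reaction energy is -40.4 kcal/mol in electronic energy and -38.8 kcal/mol with zero-point energy: a correction of +1.6 kcal/mol. Zero-point energy is what vibrations hold even at absolute zero; the number of molecules stays the same, so no free motion is traded for vibration: the correction comes from vibrations that have grown stiffer or softer. Across all classes, over 14,077 computed steps in which one molecule becomes another (none larger than 26 non-hydrogen atoms), the corrections centre on a median of 0.0 kcal/mol, with four in five between -0.9 kcal/mol and +1.8 kcal/mol; for any such step of a class not counted here the electronic reaction energy stands as the estimate; margin 1.8 kcal/mol. Within the class, over 99 counted steps, the correction has its median at +1.9 kcal/mol; +1.6 kcal/mol to +2.1 kcal/mol holds four of five; this step lies at the lower end of that range. On a further step of the class the estimate of the reaction energy with zero-point energy is its electronic reaction energy plus 1.9 kcal/mol, give or take 0.3 kcal/mol (how far that range reaches from its median); it is the correction's spread that the margin measures: how accurate the reaction energy is at this level is another matter. Here the rule by the count of molecules leaves -40.4 kcal/mol as it stands, and the calculation gives -38.8 kcal/mol: a gap of 1.6 kcal/mol, inside that rule's margin of 1.8 kcal/mol. With the class known, -40.4 kcal/mol plus 1.9 kcal/mol comes to -38.5 kcal/mol, which leaves 0.3 kcal/mol to the computed -38.8 kcal/mol, inside the class's margin of 0.3 kcal/mol; on this step the class's rule is the closer of the two. This step's electronic reaction energy is better taken from ωB97M-V/def2-TZVP, which on the same geometries gives -48.9 kcal/mol.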